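The ethyl member: `CC[N+:4](=[CH2:8])[O-:2].C[C:1]([N+](=O)[O-])=[CH2:9]>>CC[N:4]1[CH2:8][C@@:1](C)([N+](=O)[O-])[CH2:9][O:2]1`

The allyl member: `C=CC[N+:4](=[CH2:8])[O-:2].C[C:1]([N+](=O)[O-])=[CH2:9]>>C=CC[N:4]1[CH2:8][C@@:1](C)([N+](=O)[O-])[CH2:9][O:2]1`

Taken from left to right as drawn, the one reaction is a 1,3-dipolar cycloaddition of a nitrone to an alkene and so is the other.

Both reactions have the same alkene on the left-hand side, `C[C:1]([N+](=O)[O-])=[CH2:9]`: C1 bears a methyl group and a nitro group, and C9 is the methylene end. Its partner on that side is a nitrone, `CC[N+:4](=[CH2:8])[O-:2]` in the ethyl member and `C=CC[N+:4](=[CH2:8])[O-:2]` in the allyl member. In each nitrone, N4 carries a positive formal charge, is double-bonded to the methylene carbon C8, and is singly bonded to O2, which carries a negative formal charge.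

The right-hand side of each reaction holds one molecule, `CC[N:4]1[CH2:8][C@@:1](C)([N+](=O)[O-])[CH2:9][O:2]1` in the ethyl member and `C=CC[N:4]1[CH2:8][C@@:1](C)([N+](=O)[O-])[CH2:9][O:2]1` in the allyl member. Each has a ring of five atoms, running N4, C8, C1, C9, O2 and back to N4. Two bonds are new: C8-C1 forms, and O2-C9 forms. C8-N4 drops to a single bond, and so does C1-C9. The formal charges on N4 and O2 are gone.

The one group that changes from member to member is the substituent on N4: ethyl in the ethyl member, allyl in the allyl member. On both sides of each reaction it sits directly on N4, an atom whose bond to C8 changes. On the right-hand side, that makes it a substituent on a ring atom.

The four numbers rest on the structures optimised at B3LYP-D3(BJ)/def2-SVP, on which the harmonic frequencies are computed at the same level; lower means more negative or less positive, and a lower member is named only where the two differ by more than 1.0 kcal/mol; neither the level nor the medium changes: each number is a reaction energy at B3LYP-D3(BJ)/def2-SVP in the gas phase; a reaction energy is, for both members, the difference between the separate, relaxed molecules of the two sides, left-hand side subtracted from right-hand side; the zero-point-corrected energy of a molecule is its electronic energy together with what its harmonic vibrations hold at absolute zero.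

In electronic energy, -30.0 kcal/mol is computed as the reaction energy of the ethyl member, -31.7 kcal/mol as that of the allyl member: the allyl member is lower in reaction energy by 1.7 kcal/mol.

In the zero-point-corrected energy the ethyl member shows a reaction energy of -25.6 kcal/mol, the allyl member one of -27.4 kcal/mol, so that the allyl member lies 1.8 kcal/mol lower.

The allyl member's reaction energy less the ethyl member's equals the energy of an exchange on paper, in which the allyl member's reaction runs forwards and the ethyl member's backwards.

The step from electronic energy to the zero-point-corrected energy changes the reaction energy of the ethyl member by +4.4 kcal/mol and that of the allyl member by +4.3 kcal/mol; the difference was -1.7 kcal/mol and becomes -1.8 kcal/mol: a change of 0.1 kcal/mol.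

The count for this class covers 286 pairs built from 353 reactions: by size, reaction energies shift by 4.3 kcal/mol in the median and differences change by 0.2 kcal/mol; eight in ten differences change by no more than 0.5 kcal/mol; for the 195 pairs that can be ranked in electronic energy, the ranking in the zero-point-corrected energy is the same in 190, reversed in none and too close to call in 5; that count includes this pair.

For a pair of the class that was not counted, carry the difference in electronic energy over unchanged; eight times out of ten the difference in the zero-point-corrected energy lies within 0.5 kcal/mol of that; in 190 of the 195 ranked pairs the lower member stays the same; single reaction energies are shifted at least twice as much, 4.3 kcal/mol against 0.2 kcal/mol in the median; whether the harmonic treatment is right in itself, these counts do not say.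

This pair: a change of 0.1 kcal/mol in the difference, within the 0.5 kcal/mol that covers eight pairs in ten; the ranking is the same both times: the allyl member lies lower in electronic energy and in the zero-point-corrected energy.

How often such an estimate holds was counted on some computed cases of the class; for further cases it may hold less often.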